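`C[C:9](C)=[CH2:1].N=[C:7]=[CH:4][CH2:2]N`

Which bonds change when isobutene meets this amino-substituted ketenimine, and how large is the barrier of that step in two kinds of calculation?

Start with the drawing, where the methyl groups, the amino group and the hydrogens on C2 can all be read off beside the reacting atoms: `C[C:9](C)=[CH2:1].N=[C:7]=[CH:4][CH2:2]N>>[H]/N=[C:7](\[CH:4]=[CH:2]/N)[C:9](C)(C)[CH3:1]`. The steps of one class all share one pattern of changing bonds between the same elements; in this step a carbon-carbon bond forms, a carbon-hydrogen bond forms, a carbon-hydrogen bond breaks, a carbon-carbon single bond becomes a double bond and two carbon-carbon double bonds become single bonds; the members are steps that start from two molecules, taken from a public data set and computed anew. In the steps of one class the same bonds change and the same ones share an atom; the members have at most 10 non-hydrogen atoms.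

In isobutene, C9 carries two methyl groups and is double-bonded to the methylene end C1. In the ketenimine, C7 stands between two double bonds: one to a nitrogen that bears a hydrogen, the other to C4. C4 bears one hydrogen and is joined to C2, a methylene carbon that carries an amino group and H2.

Two bonds form in this step, and one breaks. C2-H2 breaks and C1-H2 forms, while the new bond C9-C7 joins the two molecules. C9-C1 drops to a single bond, C7-C4 drops to a single bond, and C4-C2 rises to a double bond. At the saddle point the reacting atoms C1, H2, C2, C4, C7 and C9 form a ring of six atoms.

The product has a new tert-butyl group on C7, in which C1 is now a methyl carbon holding the former H2, and its amino group stands on the alkene carbon C2.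

Electronic energies in the gas phase, barriers from the separated molecules; both levels on geometries from B3LYP-D3(BJ)/def2-SVP. The barrier of this step: 38.5 kcal/mol at M06-2X/def2-TZVP; 39.5 kcal/mol at ωB97M-V/def2-TZVP; the move, +1.0 kcal/mol. Of its class 41 steps are computed alike: for them that move has a median of +1.1 kcal/mol, and eight of ten lie between +0.5 kcal/mol and +1.5 kcal/mol: this step lies inside that span. For a next step of this class computed alike, add the class's median to its barrier at M06-2X/def2-TZVP and allow 0.6 kcal/mol either way for the barrier at ωB97M-V/def2-TZVP: it held in eight of ten or more of these steps. If nothing is added, this step's barrier at M06-2X/def2-TZVP is 1.0 kcal/mol off the one at ωB97M-V/def2-TZVP; the sum with the median, 39.6 kcal/mol, is 0.1 kcal/mol off, within the allowance. This step is itself among the 41 steps counted.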